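The reactant side as drawn is a conjugated chain: an imine carbon that carries a formyl group and is joined through a single bond to an alkene, whose remote carbon bears a methyl and an amino group.

`[H]/[N:3]=[C:7]([CH:9]=O)\[CH:4]=[C:6](/C)N>>C[C:6](N)([CH:9]=O)[CH:4]=[C:7]=[NH:3]`

In the step the formyl group changes its place on this chain: C6-C9 forms and C7-C9 breaks, and the product as drawn is a ketenimine beside a saturated carbon.

Atom by atom, the IAO charge, at B3LYP-D3(BJ)/def2-SVP, in e at the reactant end of the path, then at the transition state, then at the product end: C9 0.25, 0.21, 0.27; C7 0.11, 0.12, 0.22; C4 -0.30, -0.18, -0.33; C6 0.18, 0.09, 0.11; N3 -0.43, -0.37, -0.37.

C4 is the alkene carbon with one hydrogen, lying between the imine carbon and the carbon that bears the amino group; in the calculation, C4 is more positive at the transition state than at either end of the path: by 0.12 e than at the reactant end, by 0.15 e than at the product end.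

Summed without regard to sign, the charge on the labelled atoms is smaller at the transition state than at either end of the path.

Again reactant end, transition state, product end of the path: the Wiberg orders (IAO basis, at B3LYP-D3(BJ)/def2-SVP) of the bonds that change: C6-C9 0.00, 0.52, 0.93; C7-C9 0.98, 0.50, 0.00; C7-C4 1.12, 1.25, 1.76; C7-N3 1.78, 2.01, 2.10; C6-C4 1.61, 1.15, 0.97.

The formyl carbon C9 is the one atom common to the new bond and the broken one, and for this pair the calculation finds that none of the bonds that form or break is clearly ahead at the transition state: each has gone through 48% to 55% of its change in bond order.

C7-C9 makes up 54% of the stretching of the two forming and breaking bonds in the transition state's imaginary mode (1147i cm-1): the largest share.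

Both neighbours of C4 in the chain are termini of the migration, and the two bonds from C4 to them change their order in the same step.

The Wiberg orders of an atom's own changing bonds, summed at the reactant end of the path, then at the transition state, then at the product end: C4 (C7-C4 and C6-C4): 2.73, 2.40, 2.73, with its lowest value at the transition state.

Lowest at the transition state, by 0.10 or more against both ends, in 84, neither lowest nor highest by that much in 15, highest in 1: that is how the sum of the orders of an atom's changing bonds stands in every 100 labelled carbon and hydrogen atoms, in the steps computed for this set as this one was, that have two or more such bonds and are more positive at the transition state than at either end of the path; C4 is among the 84 with the lowest sum at the transition state.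

For the passage of the formyl group from C7 to C6 the computed path has a barrier of 85.9 kcal/mol in electronic energy above the minimum at the reactant end of the path at ωB97M-V/def2-TZVP//B3LYP-D3(BJ)/def2-SVP in the gas phase.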